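`C1CC([S@:4]([S:8][CH3:1])=[O:2])C1`

Look at the drawing with me, and start at S4. Count the groups on this sulfur and you find three: a cyclobutyl group, the oxygen O2 on a double bond, and a second sulfur, S8. Now go one atom on. S8 has two neighbours, S4 and C1, and C1 is a methyl carbon, with one of its hydrogens named H1. Follow the chain from O2: it runs through S4, S8 and C1 to H1. Here is the step as drawn: `C1CC([S@:4]([S:8][CH3:1])=[O:2])C1>>[CH2:1]=[S:8].C1CC([S:4][OH:2])C1`. The step drawn here, read from left to right, is a syn elimination of a thiosulfinate over five centres, giving a thiocarbonyl compound and a sulfenic acid.

What has to change? Read it off the two sides. H1 moves from C1 to O2, so the H1-O2 bond forms and H1-C1 breaks. S8-S4 breaks as well, and the one molecule becomes two. C1-S8 rises to a double bond, and S4-O2 drops to a single bond. On the right you see the small thiocarbonyl molecule, made of C1 and S8, and the sulfenic acid, with the cyclobutyl group on S4 and O2 between S4 and H1. The cyclobutyl group itself is drawn alike on both sides. At the transition state the reacting atoms form a ring of five atoms: H1, C1, S8, S4 and O2.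

Now we walk the path, and you ask your questions as we reach them. Some bookkeeping for the walk: unless something else is named, barriers are counted from the minimum at the reactant end of the path and given in electronic energy, in the gas phase, at B3LYP-D3(BJ)/def2-SVP. For the bonds, the bond orders are of Wiberg's kind, in the IAO basis and the charges are IAO charges.

Take H1 and the S8-S4 bond as your markers: at 3% of the stretch of the path in which the bonds change, the electronic energy at B3LYP-D3(BJ)/def2-SVP in the gas phase is 2.3 kcal/mol above the minimum at the reactant end of the path, with H1-O2 at 1.89 Å (bond order 0.07), H1-C1 at 1.11 Å (0.88), S8-S4 at 2.37 Å (0.68).

Where does the transition state lie? The transition state lies at 55% of the stretch of the path in which the bonds change. How high does it stand? The calculation gives a barrier of 17.7 kcal/mol above the minimum at the reactant end of the path, in electronic energy at B3LYP-D3(BJ)/def2-SVP in the gas phase. The same structure carries a barrier of 28.0 kcal/mol above the minimum at the reactant end of the path, in electronic energy at ωB97M-V/def2-TZVP//B3LYP-D3(BJ)/def2-SVP in the gas phase.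

Do H1-C1 and H1-O2 change one after the other, or together? Along the path H1-C1 and H1-O2 change together. And at the saddle point itself, which of the two has come further? At the transition state, H1-C1 and H1-O2 are about equally far along. What about S8-S4 on that stretch? S8-S4 reaches half of its change at 53% of the stretch of the path in which the bonds change. Now take all three bonds as a group: how far have they come at the saddle point? The three forming and breaking bonds have made 59% of their change in bond order at the transition state, on average: by that measure (under 40% early, over 60% late) it is central; where it lies on the way, in per cent of the stretch, is another measure.

Now turn to H1 and S8-S4 once more: at 75% of the stretch of the path in which the bonds change, the electronic energy at B3LYP-D3(BJ)/def2-SVP in the gas phase is 15.5 kcal/mol above the minimum at the reactant end of the path, with H1-O2 at 1.02 Å (bond order 0.71), H1-C1 at 1.73 Å (0.16), S8-S4 at 2.65 Å (0.28). At 75% of that stretch the path is not yet at its end: the energy there lies 2.1 kcal/mol above the minimum at the product end of the path. The step carries a reaction energy of 13.4 kcal/mol between the minima at the two ends of the path, in electronic energy at B3LYP-D3(BJ)/def2-SVP in the gas phase. The def2-SVP basis is too small for the bonds of oxidised sulfur. With the geometries unchanged, a better level, ωB97M-V/def2-TZVP, gives this step a reaction energy of +22.7 kcal/mol.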